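Start with what sits on the reacting atoms in `COC(=O)[c:9]1[n:4][n:8][cH:2][n:11][n:7]1.CS[C:1]#[CH:6]>>COC(=O)[C@@:9]12[N:4]=[N:8][C@@H:2]([N:11]=[N:7]1)[CH:6]=[C:1]2SC`: on the six-membered ring, C9 carries the methyl ester group and C2, opposite it in the ring, carries a hydrogen; on the triple bond, C1 carries the methylthio group and C6 carries a hydrogen. As drawn, from left to right, this step is a Diels-Alder reaction of an azine with an alkyne. The ring runs C9, N4, N8, C2, N11, N7: four nitrogens and two carbons, each carbon with a nitrogen on either side. Two bonds form, C9-C1 and C2-C6, joining the ester-bearing ring carbon to the sulfur-bearing alkyne carbon and the other ring carbon to the terminal alkyne carbon. C9-N4, C9-N7, C2-N8 and C2-N11 each drop to a single bond, N4-N8 and N7-N11 each rise to a double bond, and the triple bond C1-C6 becomes a double bond. New in the product is a bicycle: C9 and C2 are bridgeheads linked by three two-atom bridges, N4-N8, N7-N11 and C1-C6. C9 now bears the ester group, N4, N7 and C1; C2 bears its hydrogen, N8, N11 and C6. Geometries from B3LYP-D3(BJ)/def2-SVP; on them electronic energies in the gas phase, barriers from the separated molecules. +0.2 kcal/mol: by so much this step's barrier moves from M06-2X/def2-TZVP, 13.2 kcal/mol, to ωB97M-V/def2-TZVP, 13.4 kcal/mol. The moves of 182 steps computed alike in its class have the median -0.2 kcal/mol; eight of ten moves range from -0.7 kcal/mol to +0.2 kcal/mol: this step lies at the upper edge of that span. A small median move, -0.2 kcal/mol: the allowance is what to mind; for a next step computed alike expect the barrier at ωB97M-V/def2-TZVP within 0.5 kcal/mol of its barrier at M06-2X/def2-TZVP plus the class's median: for eight of ten or more of the counted steps the allowance was enough. Left as they are, this step's two barriers are 0.2 kcal/mol apart; the sum comes to 13.0 kcal/mol with the median, 0.4 kcal/mol away: within the allowance; on this step the median added makes the miss larger, not smaller. This step belongs to the 182 steps counted.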